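In `O=CC[C@@H:3]1[O:2][CH2:8]1>>O=CC[CH2:3][O+:2]=[CH-:8]`, C3-H8 forms, C8-H8 breaks and C3-C8 breaks. What is called its class here: steps of two public data sets, computed anew, whose bonds form, break and change in order between the same elements and in the same pattern as this one's. The reactant is an epoxide with an aldehyde group in its side chain. Its three-membered ring consists of C3, O2 and C8. C3 is a stereocentre as drawn, and its four different substituents are O2, C8, one hydrogen and a methylene group that links the ring to the aldehyde carbon. C8 is the unsubstituted ring carbon: besides O2 and C3 it bears two hydrogens, and H8 is one of them. O2 holds single bonds to C3 and C8 and carries no formal charge. The aldehyde group and the methylene group beside it lie outside the named atoms, and their bonds are drawn the same on both sides of the arrow. Reactant and product are isomers. In this step H8 passes from C8 to C3, the ring opens at C3-C8, and C8-O2 rises to a double bond. The product is an open chain in which O2 stands between C3 and C8. With the new C3-H8 bond, C3 bears two hydrogens and is no longer a stereocentre. O2 now carries a formal positive charge, and C8, with one hydrogen left, carries a formal negative charge.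

Both barriers are electronic energies in the gas phase, counted from the minimum at the reactant end of the path, on geometries from B3LYP-D3(BJ)/def2-SVP. This step's barrier reads 80.3 kcal/mol at B3LYP/def2-SVP and 80.0 kcal/mol at B3LYP-D3(BJ)/def2-SVP, a move by -0.3 kcal/mol. Among the 223 steps of its class computed alike the median move is -0.3 kcal/mol; between -0.6 kcal/mol and +0.2 kcal/mol lie eight of ten: this step lies inside that span. A small median move, -0.3 kcal/mol: what counts on a next step of this class computed alike is the allowance, 0.5 kcal/mol around the barrier at B3LYP/def2-SVP with the median added: it held in eight of ten or more of these steps. On this step itself 80.3 kcal/mol with the median added gives 80.0 kcal/mol, 0.0 kcal/mol from the 80.0 kcal/mol at B3LYP-D3(BJ)/def2-SVP: within that allowance; taken as it is, the barrier at B3LYP/def2-SVP misses that at B3LYP-D3(BJ)/def2-SVP by 0.3 kcal/mol; this step is itself among the 223 steps counted.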